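Look at the board with me: an oxazole ring and a single hydrogen sit on one ring carbon of a lactone, a carbonyl oxygen sits on another, and a methylene group stands between the two: `O=[C:2]1[CH2:9][C@@H:5](c2ncco2)[O:4]1>>O=[C:2]=[CH2:9].c1coc([CH:5]=[O:4])n1`. As drawn, from left to right, this step is a [2+2] cycloreversion of a beta-lactone to a ketene and a carbonyl compound.

What is the reactant, then? It is the single molecule `O=[C:2]1[CH2:9][C@@H:5](c2ncco2)[O:4]1`, and its four-membered ring holds C2, C9, C5 and O4. Walk round that ring with me. C2 is the carbonyl carbon of the lactone; it carries the exocyclic oxygen and is bonded to the ring oxygen O4 and to C9. C9 is the methylene carbon, with two hydrogens, and it links C2 to C5. C5 is the stereocentre of the molecule: it carries one hydrogen, the ring oxygen O4, C9 and the oxazole ring. Through which atom is that oxazole attached? Through the carbon that lies between its nitrogen and its oxygen, and none of the atoms of that five-membered ring is a labelled one.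

Which bonds change? Two bonds of the four-membered ring break: C9-C5 and O4-C2. Of the other two ring bonds, C9-C2 rises to a double bond and C5-O4 rises to a double bond. What do you get? Two molecules from one. The ketene `[CH2:9]=[C:2]=O` has C2 doubly bonded to C9 and to its oxygen, with the two hydrogens still on C9. The aldehyde `[O:4]=[CH:5]c1ncco1` has C5 doubly bonded to O4, with its hydrogen and the oxazole ring still in place, and C5 is now no stereocentre.

Both barriers are electronic energies in the gas phase, counted from the reactant at its lowest located minimum, on geometries from B3LYP-D3(BJ)/def2-SVP. The barrier of this step: 52.3 kcal/mol at B3LYP-D3(BJ)/def2-SVP; 59.9 kcal/mol at ωB97M-V/def2-TZVP; the move, +7.6 kcal/mol. Of its class 161 steps are computed alike: for them that move has a median of +5.4 kcal/mol, and eight of ten lie between +3.5 kcal/mol and +7.9 kcal/mol: this step lies inside that span. What to allow for on a next step of this class computed alike: 2.5 kcal/mol around the barrier at B3LYP-D3(BJ)/def2-SVP with the class's median added, as in eight of ten or more of these steps. For this step the sum is 57.7 kcal/mol and the barrier at ωB97M-V/def2-TZVP 59.9 kcal/mol: 2.2 kcal/mol apart, within the allowance.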